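`CC(C)(C)OC(=O)[CH:7]=[N+:2]=[N-:9].CS[CH:1]=[CH2:3]`

Look at the ring of atoms in which the bonds change: at the saddle point the reacting atoms C7, N2, N9, C1 and C3 form a ring of five atoms, and the ester carbonyl group lies s-trans to the C7-N2 double bond. Where do these atoms come from? Three belong to `CC(C)(C)OC(=O)[CH:7]=[N+:2]=[N-:9]`, where C7 carries the ester group and a hydrogen, N2 is drawn with a positive formal charge and N9 with a negative one. The other two belong to `CS[CH:1]=[CH2:3]`, where C1 bears the methylthio group and C3 is the methylene end.

Which bonds must be made? C7-C3 forms and N9-C1 forms, and that gives you `CS[C@@H:1]1[N:9]=[N:2][C@@H:7](C(=O)OC(C)(C)C)[CH2:3]1`. As drawn, C7-N2 drops to a single bond and C3-C1 drops to a single bond. The formal charges on N2 and N9 are gone in the product, and N2 and N9 are drawn with a double bond between them.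

Now you need an energy, and an energy needs a convention. Here it is: what follows is electronic energy at B3LYP-D3(BJ)/def2-SVP in the gas phase wherever nothing else is named, with each barrier counted from the separated molecules. How high is the step, and what does it give back? At the geometry's own level the calculation finds a barrier of 14.4 kcal/mol in electronic energy above the separated molecules at B3LYP-D3(BJ)/def2-SVP in the gas phase. Beside it stands a reaction energy of -27.6 kcal/mol in electronic energy between the separate, relaxed molecules of the two sides at B3LYP-D3(BJ)/def2-SVP in the gas phase.

From here on you keep these optimised structures and re-optimise nothing. What do the remaining names say about them?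

Take the one whose name lacks the dispersion term. It yields a barrier of 20.1 kcal/mol in electronic energy above the separated molecules at B3LYP/6-31G(d)//B3LYP-D3(BJ)/def2-SVP in the gas phase, along with a reaction energy of -24.4 kcal/mol in electronic energy between the separate, relaxed molecules of the two sides at B3LYP/6-31G(d)//B3LYP-D3(BJ)/def2-SVP in the gas phase. As for the shift, set against B3LYP-D3(BJ)/def2-SVP, B3LYP/6-31G(d)//B3LYP-D3(BJ)/def2-SVP raises the barrier, counted from the separated molecules, by 5.7 kcal/mol, both in electronic energy in the gas phase.

Put the dispersion term back into the name. You now get a barrier of 12.3 kcal/mol in electronic energy above the separated molecules at B3LYP-D3(BJ)/6-31G(d)//B3LYP-D3(BJ)/def2-SVP in the gas phase, and with it a reaction energy of -32.0 kcal/mol in electronic energy between the separate, relaxed molecules of the two sides at B3LYP-D3(BJ)/6-31G(d)//B3LYP-D3(BJ)/def2-SVP in the gas phase. Set against B3LYP-D3(BJ)/def2-SVP, B3LYP-D3(BJ)/6-31G(d)//B3LYP-D3(BJ)/def2-SVP lowers the barrier, counted from the separated molecules, by 2.1 kcal/mol, both in electronic energy in the gas phase.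

One name remains. There you come to a barrier of 15.9 kcal/mol in electronic energy above the separated molecules at M06-2X/6-31G(d)//B3LYP-D3(BJ)/def2-SVP in the gas phase, with a reaction energy of -37.2 kcal/mol in electronic energy between the separate, relaxed molecules of the two sides at M06-2X/6-31G(d)//B3LYP-D3(BJ)/def2-SVP in the gas phase. And the shift? Set against B3LYP-D3(BJ)/def2-SVP, M06-2X/6-31G(d)//B3LYP-D3(BJ)/def2-SVP raises the barrier, counted from the separated molecules, by 1.5 kcal/mol, both in electronic energy in the gas phase.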